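Bonds to make and break in `CC(C)[C:1](/[CH:7]=[CH:6]\[CH:3]=[CH2:2])=[C:5]=O>>CC(C)[C:1]1=[CH:7][CH:6]=[CH:3][CH2:2][C:5]1=O`: C5-C2 is the new one on the product side, and the list of bonds to break stays empty. The step drawn here, read from left to right, is a six-electron ring closure of a dienylketene to a cyclohexa-2,4-dienone. The left side is an open chain. C1 is a ketene carbon, double-bonded to C5, and C5 carries the oxygen by a double bond. C1 also bears the isopropyl group. From C1 the chain runs through C7, C6 and C3 to the terminal methylene carbon C2, with double bonds at C7-C6 and C3-C2, and C1 and C3 stand cis across C7-C6. C7, C6 and C3 each have one hydrogen. The right side is a six-membered all-carbon ring with a ketone in it. The new C5-C2 bond closes that ring, joining the central ketene carbon to the methylene end of the chain. C1-C7 and C6-C3 each rise to a double bond. C5-C1, C7-C6 and C3-C2 each drop to a single bond. On the right, C5 is a ketone carbon bonded to C1 and C2, and C2 is a ring methylene carbon bonded to C3 and C5. The geometries come from B3LYP-D3(BJ)/def2-SVP and stay the same at both levels; all energies are electronic energies in the gas phase; a reaction energy is the difference between the reactant and the product, each at its lowest located minimum. This step's reaction energy reads -28.0 kcal/mol at M06-2X/def2-TZVP and -30.1 kcal/mol at ωB97M-V/def2-TZVP; that is a shift of -2.1 kcal/mol. Among the 127 steps counted for this class, the shift has its median at -2.3 kcal/mol; -3.1 kcal/mol to -1.8 kcal/mol holds eight of ten; this step is among those counted and lies inside that span. Given a further step of the class, its reaction energy at M06-2X/def2-TZVP less 2.3 kcal/mol stands for the one at ωB97M-V/def2-TZVP, give or take 0.8 kcal/mol, as far as that span reaches from the median; the margin tells how well the one level can stand in for the other in this class, not how accurate either is. For this step the rule yields -28.0 kcal/mol less 2.3 kcal/mol, that is -30.3 kcal/mol; the calculation at ωB97M-V/def2-TZVP has -30.1 kcal/mol; the two values lie 0.2 kcal/mol apart, inside the margin.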